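We start with what is on the board: `C[CH:8]=[N+:2]=[N-:5].COC[C:6](C)=[CH2:9]>>COC[C@@:6]1(C)[N:5]=[N:2][C@H:8](C)[CH2:9]1`. In the diazo compound, C8 carries a methyl group and a hydrogen and is bonded to N2, and N2 is bonded to the terminal N5. N2 bears the formal plus charge and N5 the formal minus charge. In the alkene, C9 is a methylene end, while C6 carries a methyl group and a methoxymethyl group. Two bonds form: C8-C9 and N5-C6. C8-N2 and C9-C6 each drop to a single bond. The product is a five-membered ring.

The step drawn here, read from left to right, is a 1,3-dipolar cycloaddition of a diazo compound to an alkene.

What height of barrier would we write down from the structures alone? The forecaster reasoned that an alkene with only alkyl-type groups would give a poor frontier orbital match. It expected the barrier to stand above those for acceptor alkenes. The forecaster thought that bonding N5 to the fully substituted C6 would add a cost, and that the methyl group on C8 would add a bit more. For the overall energy, the forecaster reasoned that two pi bonds would be traded for two sigma bonds, and it expected an exothermic step. It thought the ring and its quaternary centre would give some of that back.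

We fix the convention on the board: unless something else is named, barriers are counted from the separated molecules and given in electronic energy, in the gas phase, at ωB97M-V/def2-TZVP//B3LYP-D3(BJ)/def2-SVP. The calculation finds a 14.4 kcal/mol barrier at ωB97M-V/def2-TZVP//B3LYP-D3(BJ)/def2-SVP in the gas phase, in electronic energy, above the separated molecules. The blind forecast of 22.0 kcal/mol for the barrier in electronic energy above the separated molecules at ωB97M-V/def2-TZVP//B3LYP-D3(BJ)/def2-SVP in the gas phase was 7.6 kcal/mol too high.

That is the bare entry, and we now go through the other kinds of energy for the same saddle point. Next on the board comes a 15.9 kcal/mol barrier at ωB97M-V/def2-TZVP//B3LYP-D3(BJ)/def2-SVP in the gas phase, in electronic energy with zero-point energy, above the separated molecules. Beside it we write a 15.2 kcal/mol barrier at ωB97M-V/def2-TZVP//B3LYP-D3(BJ)/def2-SVP in the gas phase, in enthalpy, above the separated molecules.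

The free energy of activation is the difference in Gibbs free energy between the saddle point and the separated molecules, at a chosen temperature and standard state. Our first entry of this kind is a 28.8 kcal/mol barrier at ωB97M-V/def2-TZVP//B3LYP-D3(BJ)/def2-SVP in the gas phase, in free energy (harmonic, 1 atm), above the separated molecules. The treatment of the low modes brings us to a 29.1 kcal/mol barrier at ωB97M-V/def2-TZVP//B3LYP-D3(BJ)/def2-SVP in the gas phase, in free energy (low modes after Grimme, 1 atm), above the separated molecules. Changing the standard state leaves us with a 26.9 kcal/mol barrier at ωB97M-V/def2-TZVP//B3LYP-D3(BJ)/def2-SVP in the gas phase, in free energy (harmonic, 1 M), above the separated molecules. The last entry in this column is a 27.2 kcal/mol barrier at ωB97M-V/def2-TZVP//B3LYP-D3(BJ)/def2-SVP in the gas phase, in free energy (low modes after Grimme, 1 M), above the separated molecules.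

Now we look at where the step leads. The step has a reaction energy of -43.4 kcal/mol at ωB97M-V/def2-TZVP//B3LYP-D3(BJ)/def2-SVP in the gas phase, in electronic energy, between the separate, relaxed molecules of the two sides. The blind forecast of -36.0 kcal/mol for the reaction energy in electronic energy between the separate, relaxed molecules of the two sides at ωB97M-V/def2-TZVP//B3LYP-D3(BJ)/def2-SVP in the gas phase was 7.4 kcal/mol too high. The path has a reaction energy of -37.5 kcal/mol at ωB97M-V/def2-TZVP//B3LYP-D3(BJ)/def2-SVP in the gas phase, in electronic energy, between the minima at the two ends of the path. We also record a reaction energy of -30.3 kcal/mol at B3LYP-D3(BJ)/def2-SVP in the gas phase, in electronic energy, between the minima at the two ends of the path.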